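`CC(C)[N:1]=[N+:7]=[N-:5].C[C:4]#[C:8]Br`

Two bonds form in this step, N1-C8 and N5-C4, and neither exists in the starting molecules. No bond breaks outright: N1-N7, N7-N5 and C8-C4 each keep their two atoms joined in the product and lose bond order on the way. The whole change is written `CC(C)[N:1]=[N+:7]=[N-:5].C[C:4]#[C:8]Br>>CC(C)[n:1]1[n:7][n:5][c:4](C)[c:8]1Br`.

One reactant, `CC(C)[N:1]=[N+:7]=[N-:5]`, is isopropyl azide, a chain of three nitrogen atoms. N1 carries the isopropyl group, N7 stands in the middle with the formal positive charge, and N5 is the terminal atom, with the formal negative charge and no substituent. The isopropyl group is attached through its secondary carbon, which holds two methyl groups, and that carbon is the only neighbour of N1 outside the nitrogen chain. The other reactant, `C[C:4]#[C:8]Br`, is an alkyne with a different group on each triple-bonded carbon: C4 carries a methyl group and C8 carries a bromine atom. Neither of these two carbons has a hydrogen. At the transition state, the reacting atoms N1, N7, N5, C4 and C8 form a ring of five atoms.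

The product, `C[c:4]1[n:5][n:7][n:1](C(C)C)[c:8]1Br`, is a neutral triazole, a five-membered ring of three nitrogen atoms and two carbon atoms. Read around the ring, the order is N1, N7, N5, C4, C8 and back to N1. The isopropyl group stays on N1, now a ring nitrogen with N7 and C8 as neighbours. The bromine atom stays on C8, which lies between N1 and C4. The methyl group stays on C4, which lies between C8 and N5. N7 and N5 carry no substituent in the product, and every atom of the two reactants ends up in this one ring compound.

For this reaction's class there is a card, counted over 56 reactions that we computed ourselves; as drawn, each is a 1,3-dipolar cycloaddition of an azide to an alkyne, and each has a path that joins its two ends; all of them pair an azide with an internal alkyne or ethyne. The level is ωB97M-V/def2-TZVP//B3LYP-D3(BJ)/def2-SVP in the gas phase, the energies are electronic, and a barrier counts from the separated molecules. The card's median barrier is 20.0 kcal/mol, and eight of ten of its barriers lie between 15.1 kcal/mol and 21.6 kcal/mol. The card's test on itself: each member is left out in turn and given the median of the others; the mean absolute error is 2.0 kcal/mol, and 75% of the estimates lie within two kcal/mol. Left out in its turn, this reaction is given 19.9 kcal/mol. The calculation gives a barrier of 20.0 kcal/mol. That lies inside the span of the card's middle eight tenths. The estimate missed by 0.1 kcal/mol, too low; that is smaller than the card's mean error of 2.0 kcal/mol. At the saddle point, N1-C8 measures 2.15 Å to 2.30 Å in eight of ten of the card's reactions, 2.23 Å by the card's estimate and 2.18 Å in the calculation; N5-C4 measures 2.12 Å to 2.25 Å in eight of ten of the card's reactions, 2.16 Å by the card's estimate and 2.25 Å in the calculation. As judged by how far its bonds have changed, the saddle point is early.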